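Look at the drawn reactant before anything else: `[H]/N=C1\O[C@H:6]([CH3:8])[C@@H:1]1[NH2:4]`. You see a ring of four atoms, made of one oxygen and three carbons. One ring carbon carries an exocyclic imino group. C1 stands next to it and carries the amino nitrogen N4, which holds H4. C6 is joined to the ring oxygen and carries the methyl carbon C8, which holds H8. With labels, the whole step is `[H]/N=C1\O[C@H:6]([CH3:8])[C@@H:1]1[NH2:4]>>[H]/N=C(O[CH:6]=[CH2:8])/[CH:1]=[N:4]\[H].[H][H]`.

Which bonds must change? C6-C1 breaks, and the ring opens. C8-H8 breaks, and N4-H4 breaks. H8-H4 forms, and dihydrogen leaves. C8-C6 rises to a double bond, and C1-N4 rises to a double bond. Count the reacting atoms round: H4, N4, C1, C6, C8, H8. They make a ring of six atoms at the transition state.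

What would one expect from the structures alone? The forecaster reasoned that three sigma bonds would have to be given up in a single step against one bond in dihydrogen and two pi bonds. It thought the methyl carbon-hydrogen bond unactivated, so it expected a very costly climb. The forecaster argued that stretching the ring bond should be the cheapest motion. It reasoned that the lone pair on N4 would then feed into C1, so that N4-H4 should loosen before H8-H4 could form. The forecaster concluded that heavy-atom ring opening would precede the hydrogen transfer, so that the path should run in two stages through one transition state. It expected a late transition state, since the bond breaking should be done before the hydrogen pair is complete.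

Now walk the path from the reactant end. Two conventions come in here. For the energies, unless something else is named, an energy here is an electronic energy at B3LYP-D3(BJ)/def2-SVP in the gas phase, and a barrier is counted from the minimum at the reactant end of the path. For the bonds, the bond orders are of Wiberg's kind, in the IAO basis.

Stop on the way up and look at the two hydrogens and at the ring bond: at 26% of the stretch of the path in which the bonds change the electronic energy at B3LYP-D3(BJ)/def2-SVP in the gas phase is 56.7 kcal/mol above the minimum at the reactant end of the path, with H8-H4 at 1.30 Å (bond order 0.11), C8-H8 at 1.31 Å (0.77), C6-C1 at 2.10 Å (0.69), N4-H4 at 1.13 Å (0.78).

How high is the top? The calculation gives a barrier of 76.0 kcal/mol in electronic energy above the minimum at the reactant end of the path at B3LYP-D3(BJ)/def2-SVP in the gas phase. Beside it stands a barrier of 85.7 kcal/mol in electronic energy above the minimum at the reactant end of the path at ωB97M-V/def2-TZVP//B3LYP-D3(BJ)/def2-SVP in the gas phase. On the height, the blind forecast of 68.0 kcal/mol for the barrier in electronic energy above the minimum at the reactant end of the path at B3LYP-D3(BJ)/def2-SVP in the gas phase came out 8.0 kcal/mol too low.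

Where does the top lie? According to the calculation, the transition state lies at 49% of the stretch of the path in which the bonds change. On its position, the blind forecast that the transition state would be late holds: judged by how far the bond changes have come, the transition state is late.

What about the two bonds that hold the departing hydrogens? The calculation finds that along the path C8-H8 and N4-H4 change together. On the sequence, the blind forecast that N4-H4 would change before H8-H4 along the path stays open: the calculation does not settle it. On the shape of the path, the forecast that the path would run in two stages does not hold: the path has a single stage.

Next, go on to the product end and look at what has become of the hydrogen pair and of the distance between the two former ring carbons: at 95% of the stretch of the path in which the bonds change the electronic energy at B3LYP-D3(BJ)/def2-SVP in the gas phase is 60.1 kcal/mol above the minimum at the reactant end of the path, with H8-H4 at 0.76 Å (bond order 0.91), C8-H8 at 2.10 Å (0.03), C6-C1 at 2.35 Å (0.06), N4-H4 at 1.86 Å (0.07).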